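In `F/[CH:2]=[CH:8]/[CH:5]=[CH2:6].CO[C:9]1=[CH:3]CCC1=O>>CO[C@:9]12C(=O)CC[C@H:3]1[CH2:6][CH:5]=[CH:8][C@@H:2]2F`, fluorine sits on C2, one terminal carbon of the diene, and the other terminal carbon, C6, is a methylene end; on the ring partner, C9 carries a methoxy group and stands next to the ketone carbon, while C3 bears one hydrogen and is joined to a ring methylene. As drawn, from left to right, this step is a Diels-Alder reaction. The left side holds two molecules. One is an open-chain fluorinated butadiene, with double bonds C8-C2 and C6-C5 linked through the single bond C5-C8. The other is a methoxy-substituted cyclopentenone, a five-membered ring with its double bond C3-C9 next to the ketone group. The right side holds one molecule, a bicycle in which a six-membered carbocycle shares the C3-C9 bond with the five-membered ketone ring. Two new bonds stand on the product side: C6-C3 and C2-C9. C8-C2, C6-C5 and C3-C9 each drop to a single bond, and C5-C8 rises to a double bond. In the product, C2 holds fluorine and hydrogen, C9 is bonded to C2, C3, the ketone carbon and the methoxy oxygen, and C6 is a ring methylene. Configurations are drawn at C2, C3 and C9. Each reaction energy is taken between the separate, relaxed molecules of the two sides; electronic energies in the gas phase are used throughout; the geometries come from B3LYP-D3(BJ)/def2-SVP and stay the same at both levels. This step's reaction energy is -35.2 kcal/mol at M06-2X/def2-TZVP and -38.4 kcal/mol at ωB97M-V/def2-TZVP: a shift of -3.2 kcal/mol. For this class (4,069 counted steps), the shift has its median at -2.7 kcal/mol; -4.1 kcal/mol to -1.8 kcal/mol holds eight of ten; this step, one of those counted, lies inside that span. As to a further step of the class, take 2.7 kcal/mol off its reaction energy at M06-2X/def2-TZVP to estimate the one at ωB97M-V/def2-TZVP; 1.4 kcal/mol is the margin, that span's farthest reach from its median; the margin tells how well the one level can stand in for the other in this class, not how accurate either is. Worked on this step, -35.2 kcal/mol less 2.7 kcal/mol makes -37.9 kcal/mol, where ωB97M-V/def2-TZVP gives -38.4 kcal/mol; the difference, 0.5 kcal/mol, is inside the margin.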